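Which groups sit on the reacting atoms? The step as drawn is `COC(=O)c1ccc([C:6]2=[C:7](C)[C:8](=[O:5])[C:1](=[O:4])[O:3]2)cc1>>COC(=O)c1ccc([C:6]([C:7](C)=[C:8]=[O:5])=[O:3])cc1.[C-:1]#[O+:4]`.

The step drawn here, read from left to right, is a loss of carbon monoxide from a furan-2,3-dione to an alpha-oxoketene.

What is the reactant? It is a five-membered ring of O3, C1, C8, C7 and C6. C6 carries a benzene ring whose para position holds a methyl ester group, and C7 carries a methyl group. C6 and C7 are joined by the one carbon-carbon double bond of the ring. C8 bears the exocyclic oxygen O5, C1 bears the exocyclic oxygen O4, and these two carbonyl carbons are bonded to each other. O3 links C1 to C6.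

What are the products? One is an open chain: C6 carries the benzene ring and O3 as a ketone oxygen, C7 carries the methyl group, and C8 is the end carbon of the ketene, with O5 on it. The other is carbon monoxide, made of C1 and O4.

Which bonds break? Two bonds break, O3-C1 and C1-C8, and both are ring bonds at C1.

Which other bonds change as drawn? O3-C6 rises to a double bond. C8-C7 rises to a double bond. C7-C6 drops to a single bond. C1-O4 rises from a double to a triple bond.

The structures are the gas-phase ones throughout, and a solvent model is laid on them in single-point calculations; every barrier is taken from the reactant at its lowest located minimum; one level serves throughout, B3LYP-D3(BJ)/def2-SVP, and the energies are electronic.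

In the gas phase this step's barrier is 35.6 kcal/mol; in a conductor-like polarizable continuum model of acetonitrile it is 38.3 kcal/mol: the change of medium shifts the barrier by +2.7 kcal/mol.

In the class as counted, 368 steps, the shifts centre on a median of +3.1 kcal/mol, with eight of ten inside +1.8 kcal/mol to +3.7 kcal/mol; this step, itself counted, lies within that span.

Should a further step of the class come up, its barrier in the gas phase plus 3.1 kcal/mol stands for the one in the conductor-like model of acetonitrile; the margin on that is 1.3 kcal/mol, the span's greatest distance from the median; the margin is as wide as the shift scatters in the class and says nothing of a model's accuracy.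

Worked through for this step, 35.6 kcal/mol plus 3.1 kcal/mol equals 38.7 kcal/mol; the barrier computed in the conductor-like model of acetonitrile is 38.3 kcal/mol, so that 0.4 kcal/mol lies between the two, inside the margin; had nothing been added, 2.7 kcal/mol would lie between the two.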